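The forecaster had only the drawn structures, the list of bonds that change, and the method to be used; no energy, no length and no bond order from the calculation was on hand. The starting material is `C=COCC#Cc1ccccc1OC`, and with the reacting atoms labelled it reads `COc1ccccc1[C:4]#[C:1][CH2:2][O:8][CH:7]=[CH2:9]`. The chain runs from the alkyne carbon C4, which carries the ring with the methoxy group, through C1 and the methylene C2 to the ether oxygen O8, and on to the vinyl carbons C7 and C9. In the product `[CH2:2]=[C:1]=[C:4]([CH2:9][CH:7]=[O:8])c1ccccc1OC` the C9-C4 bond forms and the O8-C2 bond breaks. On paper the vinyl ether end becomes an aldehyde and the alkyne end becomes an allene. The six reacting atoms make up a ring of six atoms at the transition state.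

The forecaster reasoned that the electrons would move round this ring without any charged intermediate. It reasoned that the aryl group on C4 should ease the climb somewhat. Against this, the forecaster argued that making an allene from an alkyne should cost something, and that the straight alkyne would have to bend. The barrier was therefore expected to stay in the usual range of thermal rearrangements of this kind. For the geometry, the forecaster pictured a new carbon-carbon contact that would still be long and a carbon-oxygen bond that would be stretched only in part. The forecaster thought that the energy released would push the saddle point toward the starting material, but it judged that the intrinsic barrier should keep it in the middle of the path.

Now to the optimised saddle point, which has a single imaginary frequency of 461i cm-1. The new contact comes out as a C9-C4 distance of 2.27 Å at the transition state, against a C9-C4 distance of 1.52 Å at the product end of the path. The blind forecast of 2.25 Å for C9-C4 at the transition state is 0.02 Å shorter than the calculated value and counts as a hit. The ether bond starts with an O8-C2 distance of 1.42 Å at the reactant end of the path, and the saddle point shows an O8-C2 distance of 1.89 Å at the transition state. For this second length, the forecast of 1.95 Å for O8-C2 is 0.06 Å longer than the calculated value and counts as a hit.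

How high is the climb? A word on conventions: barriers are counted from the minimum at the reactant end of the path; unless something else is named they are given in electronic energy, in the gas phase, at ωB97M-V/def2-TZVP//B3LYP-D3(BJ)/def2-SVP. The calculation gives a 32.4 kcal/mol barrier in electronic energy above the minimum at the reactant end of the path at ωB97M-V/def2-TZVP//B3LYP-D3(BJ)/def2-SVP in the gas phase. The blind forecast of 30.0 kcal/mol for the barrier in electronic energy above the minimum at the reactant end of the path at ωB97M-V/def2-TZVP//B3LYP-D3(BJ)/def2-SVP in the gas phase lies 2.4 kcal/mol under the calculated value. The whole step comes with a -21.7 kcal/mol reaction energy in electronic energy between the minima at the two ends of the path at ωB97M-V/def2-TZVP//B3LYP-D3(BJ)/def2-SVP in the gas phase.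

What remains is where the saddle point stands along the way. To be clear on the terms, the charges are IAO charges and the bond orders are of Wiberg's kind, in the IAO basis, at B3LYP-D3(BJ)/def2-SVP. By this count C9-C4 has made 30% of its change in bond order at the transition state, and O8-C2 has made 52% of its change in bond order. On average the two forming and breaking bonds stand at 41% of their change in bond order. On the matter of position, the blind forecast that the transition state would be central holds: the saddle point is central.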